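The 4-bromophenyl member: `C=C/[CH:1]=[CH:4]\[CH:8]=[CH:5]/[CH2:6]c1ccc(Br)cc1>>C=C[CH2:1]/[CH:4]=[CH:8]\[CH:5]=[CH:6]\c1ccc(Br)cc1`. The cyclobutyl member: `C=C/[CH:1]=[CH:4]\[CH:8]=[CH:5]/[CH2:6]C1CCC1>>C=C[CH2:1]/[CH:4]=[CH:8]\[CH:5]=[CH:6]\C1CCC1`.

Each of the two reactions drawn here, read from left to right, is a [1,5]-sigmatropic hydrogen shift.

Same frame in both members: an open chain of seven carbons with three conjugated double bonds, a vinyl unit at one end and a methylene carbon, C6, at the other. Read along the reacting stretch, the atoms run C6, C5, C8, C4, C1. In the same step, H6-C1 forms and H6-C6 breaks, one bond each, and the hydrogen H6 ends up at the far end of that stretch. Along the chain, C4-C1 drops to a single bond, C5-C8 drops to a single bond, C6-C5 rises to a double bond and C8-C4 rises to a double bond. The vinyl unit stays on C1, its own double bond drawn alike on both sides.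

The one change between the members is the group on C6, an atom that loses a bond. The 4-bromophenyl member carries a benzene ring there, with bromine para to the chain. The cyclobutyl member carries a four-membered carbon ring, joined through one ring carbon.

Each product has C1 as a methylene carbon between the vinyl unit and a conjugated diene running C4, C8, C5, C6, with the member's group now on the double-bond carbon C6.

At 1.0 kcal/mol or less a gap counts as too close to call; the numbers compared are electronic energies at B3LYP-D3(BJ)/def2-SVP; no structure is optimised anew in the solvent model: the geometries are the gas-phase ones; the two barriers have the same kind of zero: the reactant at its lowest located minimum.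

In the gas phase the barrier is 35.9 kcal/mol for the 4-bromophenyl member and 39.7 kcal/mol for the cyclobutyl member: the two lie 3.8 kcal/mol apart, and the 4-bromophenyl member has the lower barrier.

The barriers in a conductor-like polarizable continuum model of acetonitrile are 36.8 kcal/mol for the 4-bromophenyl member and 40.6 kcal/mol for the cyclobutyl member, a gap of 3.8 kcal/mol with the 4-bromophenyl member as the lower.

Set against the gas phase, the conductor-like model of acetonitrile moves the 4-bromophenyl member's barrier by +0.9 kcal/mol and the cyclobutyl member's by +0.9 kcal/mol; the gap, the cyclobutyl member's barrier less the 4-bromophenyl member's, stays at +3.8 kcal/mol: unchanged to the tenth.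

Taking the counted pairs of the class together, 243 pairs of 139 reactions, a barrier's move has a median size of 0.6 kcal/mol, a gap's move one of 0.1 kcal/mol, and eight of ten gaps move by no more than 0.4 kcal/mol; of the 113 pairs whose gap is called in the gas phase, the order in the conductor-like model of acetonitrile is the same in 105, the reverse in none and too close to call in 8; this pair is among those counted.

With a further pair of the class in view, the gap in the conductor-like model of acetonitrile is estimated as the gap in the gas phase, plus or minus 0.4 kcal/mol in eight cases of ten; a single barrier is another matter: its median move, 0.6 kcal/mol, is at least twice the gap's, 0.1 kcal/mol; the 0.4 kcal/mol comes from the spread of the gaps' moves and says nothing of the error of the continuum model.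

Here the gap moves by 0.0 kcal/mol, which is within the allowance of 0.4 kcal/mol; the order of the two holds, with the 4-bromophenyl member the lower in the gas phase as in the conductor-like model of acetonitrile.

How often such an estimate holds was counted on some computed cases of the class; for further cases it may hold less often.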